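`C[N:7]=[N+:9]=[N-:3].CN(C)C(=O)[C:8](C)=[CH2:6]`

Which bonds have to be made and broken among N7, N9, N3, C6 and C8 in `C[N:7]=[N+:9]=[N-:3].CN(C)C(=O)[C:8](C)=[CH2:6]>>CN(C)C(=O)[C@@:8]1(C)[N:3]=[N:9][N:7](C)[CH2:6]1`?

The step drawn here, read from left to right, is a 1,3-dipolar cycloaddition of an azide to an alkene.

Two bonds form, N7-C6 and N3-C8, and no bond breaks. N7-N9 drops to a single bond, and C6-C8 drops to a single bond.

What are the two molecules? One is methyl azide, a chain of three nitrogen atoms: N7 carries the methyl group, N9 in the middle carries the formal positive charge, and N3 at the other end carries the formal negative charge. The other is an alkene: C6 is a methylene end, and C8 carries a methyl group and the dimethylamide group, bound through its carbonyl carbon.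

What does each new bond join? N7-C6 ties the methyl-bearing nitrogen to the methylene end, and N3-C8 ties the end nitrogen to the substituted alkene carbon.

What is drawn in the product? It has a ring of five atoms, C8, N3, N9, N7 and C6, and carries no formal charge. C8 now bears four different groups and is drawn as a stereocentre of one configuration.

Barriers are told in electronic energy, at B3LYP-D3(BJ)/def2-SVP; the geometries are those optimised in the gas phase, and a solvent model enters by single-point energies on them; barriers are heights above the separated molecules.

The barrier of this step is 16.1 kcal/mol in a conductor-like polarizable continuum model of acetonitrile, 14.8 kcal/mol in the SMD (solvation model based on density) continuum model of acetonitrile: the change of model shifts the barrier by -1.3 kcal/mol.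

Across the 647 steps counted in this class, eight of ten shifts lie from -1.7 kcal/mol to -1.0 kcal/mol, around a median of -1.4 kcal/mol; this step, itself counted, lies within that span.

For a further step that belongs to this class, the barrier in the conductor-like model of acetonitrile less 1.4 kcal/mol serves as the estimate of the one in the SMD model of acetonitrile, plus or minus 0.4 kcal/mol (so far does the span reach from its median); what the margin covers is the shift's spread among the counted steps, not a model's error.

Taking this step as the case, 16.1 kcal/mol less 1.4 kcal/mol is 14.7 kcal/mol, while the SMD model of acetonitrile gives 14.8 kcal/mol, a distance of 0.1 kcal/mol, inside the margin; without the 1.4 kcal/mol of the rule the gap is 1.3 kcal/mol.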